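`[CH:2]#[N+:4][NH-:5].Fc1cc(F)cc([C:9]#[CH:7])c1>>Fc1cc(F)cc(-[c:9]2[cH:2][n:4][nH:5][cH:7]2)c1`

`[CH:2]#[N+:4][NH-:5].COc1cccc([C:9]#[CH:7])c1>>COc1cccc(-[c:9]2[cH:2][n:4][nH:5][cH:7]2)c1`

Taken from left to right as drawn, each of the two reactions is a 1,3-dipolar cycloaddition of a nitrile imine to an alkyne.

The 3,5-difluorophenyl member and the 3-methoxyphenyl member start from the same nitrile imine, `[CH:2]#[N+:4][NH-:5]`, a chain of C2, N4 and N5 with a positive formal charge on N4 and a negative one on N5. Its partner on the left-hand side is in each case a terminal alkyne, with C7 at the open end of the triple bond and C9 carrying an aromatic ring. On the right-hand side stands one molecule, a five-membered ring of C9, C2, N4, N5 and C7, with an aryl group on C9 and no formal charges. For both members alike, that ring has two bonds the left-hand side lacks, C2-C9 and N5-C7. No bond is gone outright; C2-N4 and C9-C7, drawn triple on the left-hand side, are ring bonds on the right-hand side. The one group that changes is the aryl group on C9: 3,5-difluorophenyl in one member, 3-methoxyphenyl in the other. On both sides it sits directly on C9, an atom whose bonds change. Its fluorine atoms and its methoxy group stand further off, on ring carbons two bonds away from the carbon attached to C9.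

Lower means more negative or less positive, and a lower member is named only where the two differ by more than 1.0 kcal/mol; one definition serves both members: right-hand side less left-hand side, taken between the separate, relaxed molecules of the two sides; the reaction energies compared are electronic ones, from the single level B3LYP-D3(BJ)/def2-SVP; reactants and products keep their gas-phase structures, and the solvent model is applied to these in a single-point calculation.

In the gas phase, -110.3 kcal/mol is computed as the reaction energy of the 3,5-difluorophenyl member, -109.0 kcal/mol as that of the 3-methoxyphenyl member: a difference of 1.3 kcal/mol, and the 3,5-difluorophenyl member lies lower.

For the reaction energy in a conductor-like polarizable continuum model of toluene the calculation returns -110.2 kcal/mol for the 3,5-difluorophenyl member and -108.8 kcal/mol for the 3-methoxyphenyl member: the 3,5-difluorophenyl member is lower in reaction energy by 1.4 kcal/mol.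

On paper, the 3-methoxyphenyl member's reaction forwards and the 3,5-difluorophenyl member's backwards add up to an exchange, whose energy is the 3-methoxyphenyl member's reaction energy less the 3,5-difluorophenyl member's.

Between the gas phase and the conductor-like model of toluene the shifts in reaction energy are +0.1 kcal/mol for the 3,5-difluorophenyl member, +0.2 kcal/mol for the 3-methoxyphenyl member; that takes the difference from +1.3 kcal/mol to +1.4 kcal/mol: a change of 0.1 kcal/mol.

In this class, where 190 pairs of 199 reactions are counted, a pair's difference changes by a median of 0.3 kcal/mol, against 0.8 kcal/mol for a reaction energy alone, both as sizes; in eight pairs out of ten the change is 0.7 kcal/mol or less; a lower member can be named in the gas phase in 136 pairs: in the conductor-like model of toluene the same member is lower in 126, the other in none, and the call is too close in 10; the pairs counted for the class include this pair.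

For a pair of the class that was not counted, carry the difference in the gas phase over unchanged; eight times out of ten the difference in the conductor-like model of toluene lies within 0.7 kcal/mol of that; in 126 of the 136 ranked pairs the lower member stays the same; single reaction energies are shifted at least twice as much, 0.8 kcal/mol against 0.3 kcal/mol in the median; the counts compare one setting with the other and give no verdict on the continuum model.

Carried over unchanged, this pair's difference would be off by 0.1 kcal/mol, within the 0.7 kcal/mol allowed; the 3,5-difluorophenyl member stays the lower member, in the gas phase and in the conductor-like model of toluene.

How often such an estimate holds was counted on some computed cases of the class; for further cases it may hold less often.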